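Look at the open chain `N/[N:9]=[C:5](N)/[CH:6]=[CH:4]\N` and read off what sits where. N9 carries an amino group and is drawn with a double bond to C5. C5 bears an amino group of its own and is joined by a single bond to C6. C6 has one hydrogen and is drawn with a double bond to C4, and C4, the end of the chain, bears the third amino group. Every heavy atom of the reacting chain except C6 thus has a nitrogen substituent on it.

Now look at the product `N[N:9]1[C:5](N)=[CH:6][CH:4]1N`. What has to happen? The two ends of the chain meet: C4-N9 forms. Inside the chain the drawn bonds change places. C6-C4 drops to a single bond, C5-C6 rises to a double bond, and C5-N9 drops to a single bond. At the saddle point the reacting atoms form a ring of four atoms, namely N9, C5, C6 and C4.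

Here you need an energy, and an energy needs a convention. For everything that follows, the level is B3LYP-D3(BJ)/def2-SVP in the gas phase and the energies are given in electronic energy, unless something else is named; a barrier is counted from the minimum at the reactant end of the path. The saddle point and the minima on both sides of it were optimised at that level; every other level named below is a single point on those structures.

So what is open? How high is the climb to this four-atom ring? How much does that number move when you change the level? Does the reaction energy move too?

Take the shifts before the barriers. What does the dispersion term do within the geometry's own level? The calculation gives a plain answer: at B3LYP-D3(BJ)/def2-SVP, in electronic energy, the D3(BJ) dispersion term moves the barrier, counted from the minimum at the reactant end of the path, by 0.4 kcal/mol, which counts as about the same. Next you change both the functional and the basis set. The calculation finds that, set against B3LYP-D3(BJ)/def2-SVP, M06-2X/def2-TZVP//B3LYP-D3(BJ)/def2-SVP raises the barrier, counted from the minimum at the reactant end of the path, by 1.8 kcal/mol, both in electronic energy in the gas phase. And the last level in the row? There, set against B3LYP-D3(BJ)/def2-SVP, ωB97M-V/def2-TZVP//B3LYP-D3(BJ)/def2-SVP moves the barrier, counted from the minimum at the reactant end of the path, by 0.1 kcal/mol, which counts as about the same, both in electronic energy in the gas phase.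

Now the barriers themselves. The calculation gives the following: with the saddle point and the minima on both sides kept as optimised at B3LYP-D3(BJ)/def2-SVP, the barrier in electronic energy above the minimum at the reactant end of the path in the gas phase comes to 50.6 kcal/mol at B3LYP-D3(BJ)/def2-SVP, 51.0 kcal/mol at B3LYP/def2-SVP, 52.4 kcal/mol at M06-2X/def2-TZVP and 50.8 kcal/mol at ωB97M-V/def2-TZVP.

What about the two ends of the path? At the geometry's own level the calculation gives a reaction energy of 33.7 kcal/mol in electronic energy between the minima at the two ends of the path at B3LYP-D3(BJ)/def2-SVP in the gas phase. With the dispersion term left out it gives a reaction energy of 33.8 kcal/mol in electronic energy between the minima at the two ends of the path at B3LYP/def2-SVP//B3LYP-D3(BJ)/def2-SVP in the gas phase. The next level gives a reaction energy of 30.3 kcal/mol in electronic energy between the minima at the two ends of the path at M06-2X/def2-TZVP//B3LYP-D3(BJ)/def2-SVP in the gas phase. The last one gives a reaction energy of 29.6 kcal/mol in electronic energy between the minima at the two ends of the path at ωB97M-V/def2-TZVP//B3LYP-D3(BJ)/def2-SVP in the gas phase.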